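Which groups sit on the atoms that are about to react? The step is drawn as `C[C:8]1=[C:3](C)[C@@H:6](Br)[C:4]1=O>>C[C:8](/[C:3](C)=[CH:6]\Br)=[C:4]=O`. The ring has four atoms. C8 and C3 each bear a methyl group and share the ring double bond, C6 bears a bromine and a hydrogen, and C4 is a carbonyl carbon lying between C6 and C8.

The step drawn here, read from left to right, is an electrocyclic ring opening of a cyclobutenone to a vinylketene.

What has to change? C4-C6 breaks, C3-C6 rises to a double bond, C4-C8 rises to a double bond, and C8-C3 drops to a single bond. In the product the bromine stands on C6, at the end of the new double bond, and C4 has become the middle carbon of the ketene.

What could be said from these structures alone? The forecaster reasoned that the lone pairs of the bromine would mix into the antibonding orbital of the breaking C4-C6 bond, and that this would lower the barrier somewhat. It reasoned that the inward turn of the bromine toward the ketene would give part of that benefit back. The forecaster expected a barrier slightly raised by that inward bromine. The forecaster judged that opening the ring would roughly balance the lost carbon-carbon sigma bond and the less stable cumulene. It expected the inward bromine beside the methyl group on C8 to leave the product slightly above the reactant.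

A barrier can be quoted in several ways, and the terms have to be fixed. What follows is electronic energy at ωB97M-V/def2-TZVP on geometries from B3LYP-D3(BJ)/def2-SVP in the gas phase wherever nothing else is named, with each barrier counted from the reactant at its lowest located minimum.

How high is the climb, then? The ring opening faces a barrier of 37.6 kcal/mol in electronic energy above the reactant at its lowest located minimum at ωB97M-V/def2-TZVP//B3LYP-D3(BJ)/def2-SVP in the gas phase. The blind forecast of 32.0 kcal/mol for the barrier in electronic energy above the reactant at its lowest located minimum at ωB97M-V/def2-TZVP//B3LYP-D3(BJ)/def2-SVP in the gas phase lies 5.6 kcal/mol under the calculated value.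

What remains of that figure once vibrations enter? The first correction brings a barrier of 36.0 kcal/mol in electronic energy with zero-point energy above the reactant at its lowest located minimum at ωB97M-V/def2-TZVP//B3LYP-D3(BJ)/def2-SVP in the gas phase. Enthalpy comes next, with a barrier of 36.0 kcal/mol in enthalpy above the reactant at its lowest located minimum at ωB97M-V/def2-TZVP//B3LYP-D3(BJ)/def2-SVP in the gas phase. The free energy stands at a barrier of 36.0 kcal/mol in free energy (harmonic, 1 atm) above the reactant at its lowest located minimum at ωB97M-V/def2-TZVP//B3LYP-D3(BJ)/def2-SVP in the gas phase. Going from electronic energy to free energy (harmonic, 1 atm) at B3LYP-D3(BJ)/def2-SVP in the gas phase lowers the barrier, counted from the reactant at its lowest located minimum, by 1.6 kcal/mol. And the soft vibrations? Their separate treatment yields a barrier of 35.9 kcal/mol in free energy (low modes after Grimme, 1 atm) above the reactant at its lowest located minimum at ωB97M-V/def2-TZVP//B3LYP-D3(BJ)/def2-SVP in the gas phase.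

What does the standard state change? The standard state of a free energy names the concentration or pressure to which each species is referred, and for a dissolved species that is a fixed concentration. Two further figures use a concentration in place of a pressure. The harmonic count on that footing shows a barrier of 36.0 kcal/mol in free energy (harmonic, 1 M) above the reactant at its lowest located minimum at ωB97M-V/def2-TZVP//B3LYP-D3(BJ)/def2-SVP in the gas phase. The count with the treated modes on that footing shows a barrier of 35.9 kcal/mol in free energy (low modes after Grimme, 1 M) above the reactant at its lowest located minimum at ωB97M-V/def2-TZVP//B3LYP-D3(BJ)/def2-SVP in the gas phase.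

Has the count begun from the right place? The minimum at the reactant end of the path is a zero of its own. Counted from there, the climb comes out as a barrier of 37.6 kcal/mol in electronic energy above the minimum at the reactant end of the path at ωB97M-V/def2-TZVP//B3LYP-D3(BJ)/def2-SVP in the gas phase.

Where does the step lead? The two ends show a reaction energy in electronic energy between the minima at the two ends of the path at ωB97M-V/def2-TZVP//B3LYP-D3(BJ)/def2-SVP in the gas phase that comes to 8.5 kcal/mol. The step also has a reaction energy in electronic energy between the minima at the two ends of the path at B3LYP-D3(BJ)/def2-SVP in the gas phase that comes to 6.3 kcal/mol. The two sides give a reaction energy in electronic energy between the separate, relaxed molecules of the two sides at ωB97M-V/def2-TZVP//B3LYP-D3(BJ)/def2-SVP in the gas phase that comes to 8.5 kcal/mol. The blind forecast of 4.0 kcal/mol for the reaction energy in electronic energy between the separate, relaxed molecules of the two sides at ωB97M-V/def2-TZVP//B3LYP-D3(BJ)/def2-SVP in the gas phase lies 4.5 kcal/mol under the calculated value.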